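`[N-:8]=[N+:3]=[O:7].CC/[CH:4]=[CH:1]/C`

We begin with the ring of five atoms in which the bonds change at the transition state: O7, N3 and N8 from one molecule, C1 and C4 from the other. On the board we write the three-atom partner as `[N-:8]=[N+:3]=[O:7]`, with N3 in the middle, O7 at one end and N8 at the other. Beside it goes the alkene `CC/[CH:4]=[CH:1]/C`. C1 carries a methyl group and C4 carries an ethyl group. The two ends of the three-atom partner are different atoms, and the two substituents on the double bond differ as well, so the ring can close in two ways.

Path 1 is `[N-:8]=[N+:3]=[O:7].CC/[CH:4]=[CH:1]/C>>CC[C@@H:4]1[N:8]=[N:3][O:7][C@H:1]1C`. O7-C1 forms and N8-C4 forms, and the ring oxygen ends up on the carbon with the methyl group. The product is `CC[C@@H]1N=NO[C@H]1C`. Path 2 is `[N-:8]=[N+:3]=[O:7].CC/[CH:4]=[CH:1]/C>>CC[C@H:4]1[O:7][N:3]=[N:8][C@@H:1]1C`. Here O7-C4 forms and N8-C1 forms, and the ring oxygen ends up on the carbon with the ethyl group. The product is `CC[C@H:4]1[O:7][N:3]=[N:8][C@@H:1]1C`. On each path C1-C4 drops to a single bond and O7-N3 drops to a single bond. Each path makes one carbon-oxygen bond and one carbon-nitrogen bond; the fork lies in which alkene carbon takes which end.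

We now have three questions on the board. How far have the bonds come at each transition state? How high is each barrier? And how does the charge lie on C1 and C4 on each path?

Before we speak of progress along the path, we fix our terms: by bond order is meant the Wiberg bond order in the IAO basis, by charge the IAO charge, at B3LYP-D3(BJ)/def2-SVP. Now to the position of the two saddle points: the transition state is early in both paths.

We turn to the energies and agree on the convention: unless something else is named, barriers are counted from the separated molecules and given in electronic energy, in the gas phase, at ωB97M-V/def2-TZVP//B3LYP-D3(BJ)/def2-SVP. Both paths start from the same two molecules, and their barriers can stand side by side. In the calculation, the barrier in electronic energy above the separated molecules at ωB97M-V/def2-TZVP//B3LYP-D3(BJ)/def2-SVP in the gas phase on path 2, 28.2 kcal/mol, and that on path 1, 28.1 kcal/mol, are about the same. As a gap, the barrier in electronic energy above the separated molecules at ωB97M-V/def2-TZVP//B3LYP-D3(BJ)/def2-SVP in the gas phase of path 1 and that of path 2 lie 0.1 kcal/mol apart, which counts as about the same. We write the verdict underneath: path 1 and path 2 lie too close to name a winner.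

Next we ask what sets the two transition states apart. We look at the reacting atoms: the two paths are about the same in the mean share of their change in bond order that the two forming bonds have made, the charge on O7, the charge on N8 and the synchronicity, all at the transition state. Our eyes go to the alkene carbons, and we keep track of which end each one meets. On path 1, O7 meets C1 and N8 meets C4, and the computed structure carries a charge of -0.05 e on C1 at the transition state of path 1 and a charge of -0.12 e on C4. On path 2, O7 meets C4 and N8 meets C1, and the optimised structure carries a charge of -0.06 e on C4 at the transition state of path 2 and a charge of -0.11 e on C1.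

For the two rings as products, the reaction energy in electronic energy between the separate, relaxed molecules of the two sides at ωB97M-V/def2-TZVP//B3LYP-D3(BJ)/def2-SVP in the gas phase on path 2, -14.8 kcal/mol, and that on path 1, -14.5 kcal/mol, are about the same. A further pair of barriers comes from the method that supplied the geometries: the barrier in electronic energy above the separated molecules at B3LYP-D3(BJ)/def2-SVP in the gas phase on path 2, 22.8 kcal/mol, and that on path 1, 22.6 kcal/mol, are about the same.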